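The forecaster had only drawings to work from: the two starting molecules, the product, the list of bonds that change, the level and the medium, and not one number from the calculation. Partner A is `O=[C:3]=[CH:2]Cl`, which bears C2 and C3, and partner B is `CCC[CH:8]=[O:6]`, which bears O6 and C8. On the drawing, C2 carries the chlorine and is double-bonded to C3, and C3 carries the ketene oxygen. C8 is the aldehyde carbon at the end of the propyl chain, and O6 is its oxygen. The product is drawn with a four-membered ring that carries the chlorine and the propyl chain. Two bonds form, C2-C8 and C3-O6. C2-C3 drops to a single bond, and so does C8-O6.

The forecaster reasoned that O6 would attack C3 as the electrophilic centre. It expected C2 to take on enolate character with help from the chlorine and C8 to become a cation-like centre with help from the propyl chain. The forecaster pictured the ring then closing through C2-C8. The forecaster concluded that C3-O6 should be well formed at the saddle point and that C2-C8 should still be long.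

The chlorine should make partner A easier to attack, and the propyl chain should ease the charge at C8. The forecaster argued that a four-membered ring closing between two crossed pi systems would still demand distortion, and it reasoned that no catalyst would be there to help. It concluded that those demands would outweigh the two helps in setting the barrier. The forecaster judged that the transition state as a whole would be central. It reasoned that one bond would be far along and the other only starting, and it argued that the price of the small ring would be paid mostly past the saddle point.

Now to the calculation, starting with the geometry. The path runs in one stage. The saddle point carries a single imaginary frequency of 409i cm-1. C2-C8 makes up 25% of the stretching of the two forming bonds in the imaginary mode, and C3-O6 makes up 75% of the stretching of the two forming bonds in the imaginary mode. In the optimised structure, the new bond between the two carbons shows C2-C8 measuring 2.35 Å at the transition state. The forecast of 2.30 Å for C2-C8 came out 0.05 Å too short, which counts as a hit. The new bond to oxygen shows C3-O6 measuring 1.78 Å. On this distance, the forecast of 1.80 Å for C3-O6 came out 0.02 Å too long, which counts as a hit. The finished ring has C2-C8 measuring 1.55 Å at the product end of the path and C3-O6 measuring 1.36 Å.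

The bond orders are of Wiberg's kind, in the IAO basis and the charges are IAO charges, at B3LYP-D3(BJ)/def2-SVP. With that settled, how far have the bonds come by the saddle point? The structure shows C2-C8 with a bond order of 0.25 at the transition state and C3-O6 with a bond order of 0.43. The two bonds already present stand at C2-C3 with a bond order of 1.37 and C8-O6 with a bond order of 1.43. C2-C8 stands at 26% of its change in bond order, and C3-O6 stands at 40% of its change in bond order. On average the two forming bonds stand at 33% of their change in bond order, and the structure has a synchronicity of 0.79 at the transition state. The blind forecast that the transition state would be central does not hold: this is an early transition state. Between the two molecules, partner A has taken up 0.06 e of charge at the transition state, and partner B has given up 0.06 e of charge at the transition state.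

Now the energies. The level is ωB97M-V/def2-TZVP//B3LYP-D3(BJ)/def2-SVP in the gas phase and the energies are given in free energy (harmonic, 1 atm), unless something else is named; a barrier is counted from the complex of the two partners. Both molecules must change shape to reach the saddle point. The electronic distortion energy of partner A at B3LYP-D3(BJ)/def2-SVP in the gas phase, 18.5 kcal/mol, is larger than that of partner B, 6.8 kcal/mol. The step as a whole comes with a -26.0 kcal/mol reaction energy in free energy (harmonic, 1 atm) between the minima at the two ends of the path at ωB97M-V/def2-TZVP//B3LYP-D3(BJ)/def2-SVP in the gas phase. Last comes the climb from the complex, across the methods tried. On the geometries optimised at B3LYP-D3(BJ)/def2-SVP, the saddle point's and those of the minima on both sides, the barrier in free energy (harmonic, 1 atm) above the complex of the two partners in the gas phase comes to 22.9 kcal/mol at B3LYP-D3(BJ)/def2-SVP, 23.1 kcal/mol at B3LYP/6-31G(d), 24.4 kcal/mol at M06-2X/6-31G(d), 26.0 kcal/mol at M06-2X/def2-TZVP and 25.2 kcal/mol at ωB97M-V/def2-TZVP. The blind forecast of 29.0 kcal/mol for the barrier in free energy (harmonic, 1 atm) above the complex of the two partners at ωB97M-V/def2-TZVP//B3LYP-D3(BJ)/def2-SVP in the gas phase came out 3.8 kcal/mol too high.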